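The ring of atoms in which the bonds change lies in this reaction: `C=C[C:4]#[N+:1][O-:3].C[C:2](C)=[N:8]CC#N>>C=C[C:4]1=[N:1][O:3][C:2](C)(C)[N:8]1CC#N`.

The step drawn here, read from left to right, is a 1,3-dipolar cycloaddition of a nitrile oxide to an imine.

Which atoms make up that ring? At the saddle point the reacting atoms form a ring of five atoms: C4, N1, O3, C2 and N8.

What does the nitrile oxide bring to it? C4, N1 and O3 stand in a row. C4 is joined to N1 by a triple bond, and N1 is bonded to O3. N1 bears a positive formal charge and O3 a negative one. Beyond the row, C4 carries a vinyl group, and this group stands unchanged on the right-hand side of the reaction.

What does the imine bring? It brings C2 and N8, joined by a double bond. C2 bears two methyl groups and no hydrogen. N8 bears a methylene group, and that methylene group ends in a cyano group.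

Which bonds change? Two bonds form: C4-N8 joins the carbon of the nitrile oxide to the nitrogen of the imine, and O3-C2 joins the oxygen of the nitrile oxide to the carbon of the imine. C4-N1 drops to a double bond. N8-C2 drops to a single bond.

What is new in the product? A ring, closed by these two new bonds. C4 now bears the vinyl group, N1 and N8. C2 now bears O3, N8 and its two methyl groups. N1 and O3 carry no formal charge.

In this class two molecules meet at the saddle point; level, geometries and harmonic frequencies: B3LYP-D3(BJ)/def2-SVP, gas phase; both barriers count from the separated molecules.

The energy that vibrations keep at absolute zero, the zero-point energy, differs between starting point and saddle point: that difference is added.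

A correction of +1.0 kcal/mol leads from 4.2 kcal/mol in electronic energy to 5.2 kcal/mol with zero-point energy.

57 reactions counted for the class: a median correction of +0.8 kcal/mol, four in five between +0.5 kcal/mol and +1.4 kcal/mol.

What to try on a further reaction of the class: add 0.8 kcal/mol, allow a margin of 0.6 kcal/mol; at least four cases in five stayed inside that.

This reaction's own sum, 5.0 kcal/mol, misses the computed 5.2 kcal/mol by 0.2 kcal/mol: inside the margin.

How often such an estimate holds was counted on some computed cases of the class; for further cases it may hold less often.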